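`CC(=O)Oc1ccc([C:7]#[N+:9][S-:8])cc1.C[CH:4]=[CH2:3]`

Notes to self on this step, so I can pick it up again later.

What sits where: C7 carries the aryl ring, and that ring has an acetoxy group para to the ring carbon bonded to C7. N9 stands between C7 and S8, with the formal plus charge on N9 and the formal minus charge on S8. On the alkene, C4 carries the methyl group and one hydrogen, and C3 is the bare methylene end of the double bond.

The reaction as drawn: `CC(=O)Oc1ccc([C:7]#[N+:9][S-:8])cc1.C[CH:4]=[CH2:3]>>CC(=O)Oc1ccc([C:7]2=[N:9][S:8][C@@H:4](C)[CH2:3]2)cc1`

The step drawn here, read from left to right, is a 1,3-dipolar cycloaddition of a nitrile sulfide to an alkene.

Reading the drawing, two bonds form: C7-C3 and S8-C4. The alkene end with the methyl group, C4, goes to S8, so the methyl group ends up on the ring carbon next to sulfur. C3 ends up between C4 and C7. C3-C4 drops to a single bond. C7-N9 is drawn triple on the left and double on the right. The aryl ring stays on C7 throughout. The product as drawn holds a five-membered ring with one nitrogen and one sulfur in it, and both formal charges are gone from the drawing.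

Open for now: the position of the transition state and the height of the barrier. Some conventions for the numbers: the level is B3LYP-D3(BJ)/def2-SVP in the gas phase and the energies are given in electronic energy, unless something else is named; a barrier is counted from the complex of the two partners. For the bonds, the bond orders are of Wiberg's kind, in the IAO basis.

Now look at the atom pairs C7 with C3 and S8 with C4. 2% into the stretch of the path in which the bonds change, the electronic energy at B3LYP-D3(BJ)/def2-SVP in the gas phase stands at 6.7 kcal/mol above the complex of the two partners; C7-C3 is 2.67 Å long (bond order 0.05), S8-C4 is 3.09 Å long (0.06).

Where does the transition state lie? The transition state lies at 35% of the stretch of the path in which the bonds change. Judged by how far the bond changes have come, the transition state is early.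

How high is that saddle point? The climb to it is a barrier in electronic energy above the complex of the two partners at B3LYP-D3(BJ)/def2-SVP in the gas phase that comes to 11.4 kcal/mol. Right beside it stands a barrier in electronic energy above the complex of the two partners at ωB97M-V/def2-TZVP//B3LYP-D3(BJ)/def2-SVP in the gas phase that comes to 14.5 kcal/mol. The path has a single stage.

Look at C7-C3 and S8-C4 once more. 97% into the stretch of the path in which the bonds change, the electronic energy at B3LYP-D3(BJ)/def2-SVP in the gas phase stands at 29.0 kcal/mol below the complex of the two partners; C7-C3 is 1.55 Å long (bond order 0.97), S8-C4 is 2.14 Å long (0.85). At 97% of that stretch the path is not yet at its end: the energy there lies 9.8 kcal/mol above the minimum at the product end of the path. The step comes with a reaction energy of -38.8 kcal/mol in electronic energy between the minima at the two ends of the path at B3LYP-D3(BJ)/def2-SVP in the gas phase. This step's reaction energy is better taken from ωB97M-V/def2-TZVP, which on the same geometries gives -47.8 kcal/mol.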